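In the pyrone `O=c1o[cH:9][cH:6][cH:8][cH:3]1`, C3 is the ring carbon bonded to the lactone carbonyl carbon, and C9 is the ring carbon bonded to the ring oxygen. C8 and C6 lie between these two ends: C8 is joined to C3, and C6 is joined to C9. The ring is six-membered, and C3, C8, C6 and C9 each carry one hydrogen. Drawn with localised bonds, it has double bonds at C3-C8 and C6-C9 and a single bond at C8-C6, so these four carbons form a diene. In the alkene `COC(=O)[C:4](OC(C)=O)=[CH2:7]`, C4 carries a methyl ester group and an acetoxy group, and C7 is an unsubstituted methylene end. The reaction as drawn is `O=c1o[cH:9][cH:6][cH:8][cH:3]1.COC(=O)[C:4](OC(C)=O)=[CH2:7]>>COC(=O)[C@@:4]1(OC(C)=O)[C@H:3]2C(=O)O[C@H:9]([CH:6]=[CH:8]2)[CH2:7]1`.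

Comparing the two sides gives the connectivity of the cycloaddition. C3-C4 forms and joins the diene end next to the carbonyl carbon to the carbon bearing the ester and acetoxy groups. C9-C7 forms and joins the diene end on the ring oxygen to the methylene carbon. A new six-membered carbon ring closes, running through C3, C4, C7, C9, C6 and C8. C4-C7 drops to a single bond, as do C3-C8 and C6-C9, and C8-C6 rises to a double bond. The lactone unit stays intact, with its carbonyl carbon on C3 and its ring oxygen on C9. The product is therefore bicyclic: C3 and C9 are the bridgeheads, joined by three bridges of two atoms each, namely the lactone unit, C8 and C6, and C4 and C7. In the product, C4 carries C3, C7, the ester carbon and the acetoxy oxygen. All of these changes belong to the same step. How high is its saddle point?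

Each number in a solvent rests on single points at the gas-phase geometries, in electronic energy at B3LYP-D3(BJ)/def2-SVP, and is set against the gas phase; the barrier is counted from the complex of the two partners; up to 0.5 kcal/mol counts as about the same. For this step the calculation gives a barrier of 23.5 kcal/mol in the gas phase. The conductor-like model lowers the barrier by 1.0 kcal/mol in acetonitrile and lowers it by 0.6 kcal/mol in toluene. SMD lowers the barrier by 1.5 kcal/mol in acetonitrile and lowers it by 0.9 kcal/mol in toluene. Which of the two continuum models is used, the conductor-like one or SMD, moves the barrier by no more than 0.5 kcal/mol for either solvent. The charges are IAO charges. The labelled atoms are the diene carbons C3, C8, C6 and C9 of the pyrone and the alkene carbons C4 and C7; at them C3-C4 and C9-C7 form, C3-C8, C6-C9 and C4-C7 drop to single bonds, and C8-C6 rises to a double bond. The labelled atoms bear about as much charge, whatever its sign, at the transition state as at the reactant end of the path. Take 100 steps computed alike whose labelled atoms bear about as much charge, signs aside, at the transition state: acetonitrile in the conductor-like model lowers the barrier in 47 of them, leaves it about the same in 35 and raises it in 18; this step is among the 47 with the lower barrier; in SMD acetonitrile lowers this step's barrier.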